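Let us put the two partners on the board and read them as drawn. The chain of three nitrogens in `C/[N:1]=[N+:6](\C)[N-:2]C(=O)C(F)(F)F` has a methyl group on N1, a methyl group on N6 with the formal plus charge, and a trifluoroacetyl group on N2 with the formal minus charge. Opposite it we set the alkyne `C[C:9]#[C:4]c1ncco1`, with a methyl group on C9 and an oxazol-2-yl group on C4. In the other member, `C[C:9]#[C:4]C(F)(F)F`, a trifluoromethyl group stands on C4 in its place. Two bonds form, N1-C9 and N2-C4, and N1-N6 drops to a single bond while C4-C9 drops from a triple to a double bond. We end at `C[C:9]1=[C:4](c2ncco2)[N:2](C(=O)C(F)(F)F)[N:6](C)[N:1]1C`, a five-membered ring. The one change we make stands directly on C4, an atom that gains a bond.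

What should that change do? The forecaster expected the trifluoromethyl group to lower the empty orbital of the alkyne sharply. It reasoned that this group would polarise C4 toward attack by N2 (probably a mistake, since such a group usually makes the far carbon, C9, the electrophilic one) and would give up no conjugation when the alkyne bends. The forecaster expected the oxazol-2-yl group to withdraw more weakly, and it thought that the ring would help at C4 through delocalisation. It also argued that bending would cost this ring conjugation energy. The forecaster concluded that the trifluoromethyl member would have the lower barrier, and it guessed a definite size for the gap.

What follows is electronic energy at ωB97M-V/def2-TZVP on geometries from B3LYP-D3(BJ)/def2-SVP in the gas phase wherever nothing else is named, with each barrier counted from the complex of the two partners. The blind forecast that the trifluoromethyl member would have the lower barrier holds: the barrier in electronic energy above the complex of the two partners at ωB97M-V/def2-TZVP//B3LYP-D3(BJ)/def2-SVP in the gas phase for the oxazol-2-yl member, 27.2 kcal/mol, is higher than that for the trifluoromethyl member, 21.3 kcal/mol. As for the size of that gap, the blind forecast of 2.5 kcal/mol for the gap by which the trifluoromethyl member would lie below the other, both barriers taken in electronic energy above the complex of the two partners at ωB97M-V/def2-TZVP//B3LYP-D3(BJ)/def2-SVP in the gas phase, came out 3.4 kcal/mol too small. From one member to the other, the barrier in electronic energy above the complex of the two partners at ωB97M-V/def2-TZVP//B3LYP-D3(BJ)/def2-SVP in the gas phase of the oxazol-2-yl member lies 5.9 kcal/mol above that of the trifluoromethyl member.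

Now we go to the two transition states. The group we changed stands on C4. The next bond to ask about is N2-C4. N2-C4 at the transition state of the trifluoromethyl member, 2.12 Å, is shorter than that bond at the transition state of the oxazol-2-yl member, 2.30 Å. By bond order is meant the Wiberg bond order in the IAO basis, at B3LYP-D3(BJ)/def2-SVP. In these terms, the share of its change in bond order that N2-C4 has made at the transition state of the oxazol-2-yl member, 24%, is smaller than that at the transition state of the trifluoromethyl member, 32%.

We turn to the other new bond, N1-C9. Here N1-C9 at the transition state of the oxazol-2-yl member, 2.03 Å, is shorter than that bond at the transition state of the trifluoromethyl member, 2.19 Å, and the share of its change in bond order that N1-C9 has made at the transition state of the trifluoromethyl member, 30%, is smaller than that at the transition state of the oxazol-2-yl member, 37%.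

How do the two bonds stand within each member? N2-C4 at the transition state of the oxazol-2-yl member, 2.30 Å, is longer than N1-C9, 2.03 Å. N1-C9 at the transition state of the trifluoromethyl member, 2.19 Å, is longer than N2-C4, 2.12 Å. As for the position along the path, the transition state is early in both members.

Where does the step end? The reaction energy in electronic energy between the minima at the two ends of the path at ωB97M-V/def2-TZVP//B3LYP-D3(BJ)/def2-SVP in the gas phase for the trifluoromethyl member, -52.4 kcal/mol, is lower than that for the oxazol-2-yl member, -44.3 kcal/mol.

From the calculation we also write down a barrier of 24.4 kcal/mol in electronic energy above the complex of the two partners at B3LYP-D3(BJ)/def2-SVP in the gas phase for the oxazol-2-yl member. Beside it stands a barrier of 19.0 kcal/mol in electronic energy above the complex of the two partners at B3LYP-D3(BJ)/def2-SVP in the gas phase for the trifluoromethyl member.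

And which distance at the transition state goes along with the barrier in this pair?

In this pair the lower barrier in electronic energy above the complex of the two partners at ωB97M-V/def2-TZVP//B3LYP-D3(BJ)/def2-SVP in the gas phase goes with the shorter N2-C4 distance at the transition state.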